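`[CH:8]#[N+:9][CH2-:2].C[C:4]1=[CH:3]C(=O)OC1=O>>C[C@@:4]12C(=O)OC(=O)[C@@H:3]1[CH2:2][N:9]=[CH:8]2`

`CC[C:8]#[N+:9][CH2-:2].C[C:4]1=[CH:3]C(=O)OC1=O>>CC[C:8]1=[N:9][CH2:2][C@@H:3]2C(=O)OC(=O)[C@:4]12C`

Taken from left to right as drawn, each of the two reactions is a 1,3-dipolar cycloaddition of a nitrile ylide to an alkene.

The left-hand side of each reaction holds the same alkene, a five-membered ring with two carbonyl groups linked through a ring oxygen. Its double bond joins C3 and C4, and C4 bears a methyl group. Beside it stands the nitrile ylide, a chain of three atoms: C8 is triply bonded to N9, which bears a formal positive charge, and N9 is joined to C2, a methylene end with a formal negative charge. The right-hand side of each reaction is one bicyclic molecule, in which a second five-membered ring is fused to the first. C2, C3, C4, C8 and N9 make up the new ring, and C3 and C4 belong to both rings. On the right-hand side C8-C4 forms and C2-C3 forms; the left-hand side has neither bond. C4-C3 drops to a single bond, the carbon-nitrogen triple bond appears as a double bond, and the formal charges are gone. The one group that is changed stands directly on C8: a hydrogen in the hydrogen member, an ethyl group in the ethyl member. On the left-hand side its carrier is the triply bonded ylide carbon; on the right-hand side it is the ring carbon joined to C4 and double-bonded to N9. In the ethyl member the methylene carbon of the group is the atom bound to C8.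

Right-hand side less left-hand side, taken between the separate, relaxed molecules of the two sides: that is either member's reaction energy; the structures of reactants and products were optimised once, at B3LYP-D3(BJ)/def2-SVP, and both levels use them; the reaction energies compared are electronic ones, for the gas phase; lower means more negative or less positive, and a lower member is named only where the two differ by more than 1.0 kcal/mol. For the reaction energy at M06-2X/def2-TZVP the calculation returns -69.5 kcal/mol for the hydrogen member and -72.1 kcal/mol for the ethyl member; the ethyl member's reaction energy is the lower of the two, by 2.6 kcal/mol. The hydrogen member's reaction energy at ωB97M-V/def2-TZVP amounts to -73.4 kcal/mol, the ethyl member's to -76.5 kcal/mol; the two differ by 3.1 kcal/mol, with the ethyl member the lower. The ethyl member's reaction energy less the hydrogen member's equals the energy of an exchange on paper, in which the ethyl member's reaction runs forwards and the hydrogen member's backwards. The shifts from M06-2X/def2-TZVP to ωB97M-V/def2-TZVP are -3.9 kcal/mol (the hydrogen member) and -4.4 kcal/mol (the ethyl member); the difference between the two changes by 0.5 kcal/mol, from -2.6 kcal/mol to -3.1 kcal/mol. For this class the count runs over 328 pairs, which draw on 315 reactions: a pair's difference changes by a median of 0.2 kcal/mol, against 3.7 kcal/mol for a reaction energy alone, both as sizes; in eight pairs out of ten the change is 0.4 kcal/mol or less; a lower member can be named at M06-2X/def2-TZVP in 211 pairs: at ωB97M-V/def2-TZVP the same member is lower in 201, the other in none, and the call is too close in 10; the pairs counted for the class include this pair. Given a further pair from this class, the difference at M06-2X/def2-TZVP serves as the estimate at ωB97M-V/def2-TZVP, to within 0.4 kcal/mol eight times out of ten; the ranking is kept in 201 of 211 ranked pairs; for a single reaction energy the median shift is 3.7 kcal/mol: at least twice a difference's 0.2 kcal/mol; the counts compare one setting with the other and give no verdict on either level. This pair: a change of 0.5 kcal/mol in the difference, outside the 0.4 kcal/mol that covers eight pairs in ten; the ranking is the same both times: the ethyl member lies lower at M06-2X/def2-TZVP and at ωB97M-V/def2-TZVP.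

How often such an estimate holds was counted on some computed cases of the class; for further cases it may hold less often.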